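Let us begin with what the forecaster could see: the structures, the bonds that change, the level and the medium, and no number of the calculation. We put the reaction on the board: `CC(=O)/[CH:7]=[N+:3](\C)[CH2-:4].COC[CH:2]=[CH2:8]>>COC[C@@H:2]1[CH2:4][N:3](C)[C@@H:7](C(C)=O)[CH2:8]1`. The step drawn here, read from left to right, is a 1,3-dipolar cycloaddition of an azomethine ylide to an alkene. Partner A is `[CH2-:4]/[N+:3](C)=[CH:7]/C(C)=O`, which bears N3, C4 and C7, and partner B is `[CH2:8]=[CH:2]COC`, which bears C2 and C8.

Let us read the drawing slowly. In partner A, N3 carries a methyl group and the formal positive charge and stands double-bonded to C7. C7 carries the acetyl group, and C4 is a methylene end with the formal negative charge. In partner B, C2 bears the methoxymethyl group and C8 is the bare terminal methylene. C7-C8 and C4-C2 are the two new bonds, and C8-C2 and N3-C7 each drop to a single bond. The product as drawn holds a five-membered ring with one nitrogen in it.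

What would someone make of this from the structures alone? The forecaster reasoned that the acetyl group would stabilize the ylide and make the dipole less reactive. It reasoned that the methoxymethyl group would leave the alkene essentially unactivated. The forecaster argued that this pairing should push the barrier up, and it argued that the lost freedom of motion would add to the cost in free energy. The forecaster expected C4-C2 to be the shorter forming bond because it thought C4 the most negative carbon. It reasoned that the acetyl group would deactivate C7, so it expected C7-C8 to be the longer one. With those lengths in mind the forecaster concluded that the transition state would be central.

Now we turn to the calculation. The first thing to settle is the shape of the path, and here the path runs in one stage. Before we talk about heights, energies are given in free energy (low modes after Grimme, 1 M) at ωB97M-V/def2-TZVP//B3LYP-D3(BJ)/def2-SVP in the gas phase and a barrier is counted from the complex of the two partners, unless something else is named. How high is the climb? The calculation arrives at a barrier of 10.0 kcal/mol at ωB97M-V/def2-TZVP//B3LYP-D3(BJ)/def2-SVP in the gas phase, in free energy (low modes after Grimme, 1 M), above the complex of the two partners. The blind forecast of 22.0 kcal/mol for the barrier in free energy (low modes after Grimme, 1 M) above the complex of the two partners at ωB97M-V/def2-TZVP//B3LYP-D3(BJ)/def2-SVP in the gas phase came out 12.0 kcal/mol too high. The path as a whole carries a -42.4 kcal/mol reaction energy at ωB97M-V/def2-TZVP//B3LYP-D3(BJ)/def2-SVP in the gas phase, in free energy (low modes after Grimme, 1 M), between the minima at the two ends of the path.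

We go on to the geometry of the exo transition state, in which the acetyl carbonyl group is s-cis to the reacting N3-C7 double bond. The optimised structure has C7-C8 measuring 2.45 Å at the transition state. The forecast of 2.38 Å for C7-C8 came out 0.07 Å too short, which counts as a hit. Across the ring-to-be we find C4-C2 measuring 2.29 Å. The forecast of 2.20 Å for C4-C2 came out 0.09 Å too short, which counts as a hit. Set side by side, C7-C8 at the transition state, 2.45 Å, is longer than C4-C2, 2.29 Å. The finished ring gives us the yardstick, with C7-C8 measuring 1.56 Å at the product end of the path and C4-C2 measuring 1.56 Å.

What does it cost to bring the partners into this shape? The electronic distortion energy of partner B at B3LYP-D3(BJ)/def2-SVP in the gas phase, 6.3 kcal/mol, is smaller than that of partner A, 9.4 kcal/mol. The contact itself brings an electronic interaction energy of -15.4 kcal/mol between the two distorted partners at the transition state at B3LYP-D3(BJ)/def2-SVP in the gas phase.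

Which orbitals face each other across the smallest gap? We write up the HOMO of partner A at -5.2 eV at B3LYP-D3(BJ)/def2-SVP beside the LUMO of partner B at 0.0 eV at B3LYP-D3(BJ)/def2-SVP. Across the other pairing stand the HOMO of partner B at -7.0 eV at B3LYP-D3(BJ)/def2-SVP and the LUMO of partner A at -1.5 eV at B3LYP-D3(BJ)/def2-SVP. The gap from the HOMO of partner A to the LUMO of partner B at B3LYP-D3(BJ)/def2-SVP, 5.2 eV, is smaller than the gap from the HOMO of partner B to the LUMO of partner A at B3LYP-D3(BJ)/def2-SVP, 5.6 eV.

For the electrons themselves we need one more convention: bond orders are Wiberg bond orders in the IAO basis and charges are IAO charges, at B3LYP-D3(BJ)/def2-SVP. Does charge cross between the partners? Partner A has given up 0.09 e of charge at the transition state, and partner B has taken up 0.09 e of charge at the transition state.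

How far have the bonds come at this point? We read a bond order of 0.26 for C7-C8 at the transition state and a bond order of 0.31 for C4-C2. C7-C8 stands at 26% of its change in bond order, and C4-C2 stands at 32% of its change in bond order. On average the two forming bonds stand at 29% of their change in bond order. The pair shows a synchronicity of 0.90 at the transition state. The bonds already present in the partners stand at a bond order of 1.60 for C8-C2 at the transition state and a bond order of 1.37 for C4-N3. The blind forecast that the transition state would be central does not hold: this is an early transition state.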